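A: Here is the structure: `C[c:3]1nc(-c2cccc3ccccc23)s[c:2]1[C:1](=[O:5])[N:7]1[CH2:4]C[C@@H](O)CC[CH2:6]1` Walk me through it from the far end.

B: A naphthalene sits on the thiazole, whose C3 carries a methyl and whose C2 carries the carbonyl carbon C1. C1 holds O5 and N7 of a saturated ring bearing a hydroxyl.

A: And what moves?

B: What happens here is a turn around the carbon-nitrogen bond in a tertiary amide. The axis is C1-N7. The origin of the energies and structures is the neural network potential OrbMol v2.

A: What was forecast beforehand?

B: The forecaster saw the structures, the kind of step and a remark on the starting form, and no number. It took the barrier as mainly the cost of losing nitrogen lone-pair donation into the carbonyl, with N7 pyramidalising at the saddle. The thiazole seemed to pull both ways: it competed for the carbonyl and crowded the planar form, yet the methyl on C3 turned the carbonyl partly aside, and the forecaster judged these effects to cancel, leaving slightly less than a simple dialkyl amide. The absence of surroundings kept the barrier moderate. The distant hydroxyl seemed to add little, though it left the end forms slightly different. C1-N7 was to stretch to almost a single bond.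

A: What did the calculation find?

B: The zero is the starting minimum, with gas-phase electronic energy. It gives a 13.9 kcal/mol barrier. The path began from a single initial conformer. The forecast of 15.5 kcal/mol for the barrier ended up 1.6 kcal/mol too high. The end minus the start is 0.0 kcal/mol, too little to call one the lower.

A: And the axis?

B: At the top of the barrier C1-N7 measures 1.43 Å; it is 1.36 Å in the starting form and 1.36 Å in the final form. The forecast of 1.45 Å for the axis at the saddle point lay 0.02 Å too long.

A: How do the ring carbons travel?

B: The torsion angle O5-C1-N7-C6 is about 160° in the starting form, 67° at the top of the barrier and about 0° in the final form. The torsion angle O5-C1-N7-C4 reads -71° at the top of the barrier, against about 5° in the starting form and about -160° in the final form. In the starting form C4 stands on the side of O5, and in the final form C6 does. At the top of the barrier C4 and C6 straddle the carbonyl plane and lean toward O5.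

A: What stands behind these energies?

B: OrbMol v2 stands in for ωB97M-V/def2-TZVPD.

A: And the nitrogen and carbonyl?

B: At the top of the barrier the angle sum at N7 comes to about 345°; it is 356° in the starting form and 357° in the final form. C1-O5 is 1.22 Å in the starting form, 1.21 Å at the top of the barrier and 1.22 Å in the final form.

A: Does the thiazole take part?

B: The group joined through C2-C1 turns as well: the twist about C2-C1 (zero when flat) moves from about 40° through about 0° at the top of the barrier to about 65°. C1-C2 passes from 1.49 Å in the starting form to 1.46 Å at the top of the barrier and to 1.50 Å in the final form.

A: What limits the path?

B: Only one of the two paths over the top was computed.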